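Bonds to account for in `C/[CH:9]=[CH:2]/[CH:5]=[CH:4]\[C:3](C=O)=[C:6]=O>>C[C@@H:9]1[CH:2]=[CH:5][CH:4]=[C:3](C=O)[C:6]1=O`: C6-C9 forms, and it is the one new bond; nothing breaks outright, and everything else is double bonds moving along the chain. As drawn, from left to right, this step is a six-electron ring closure of a dienylketene to a cyclohexa-2,4-dienone.

Note to self: read the reactant `C/[CH:9]=[CH:2]/[CH:5]=[CH:4]\[C:3](=[C:6]=O)C=O` atom by atom. Start at the methyl group, which sits on C9. C9 is double-bonded to C2, C2 is single-bonded to C5, C5 is double-bonded to C4, C4 is single-bonded to C3, C3 is double-bonded to C6, and C6 is double-bonded to its oxygen. The stretch from C3 through C6 to that oxygen is the ketene. The chain from C9 to C6 counts six carbons, both ends included, so joining its ends gives a six-membered ring.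

Now what each atom of the new bond carries. C9 bears the methyl group and one hydrogen, and its other neighbour is C2. C6 bears its oxygen, and its other neighbour is C3. Right next to C6, C3 bears a formyl group, and that group is the one substituent on the chain apart from the methyl group. C2, C5 and C4 each bear one hydrogen. As drawn, the C4-C5 double bond has C2 and C3 cis, and the C2-C9 double bond has C5 and the methyl group trans.

The product is `C[C@@H:9]1[CH:2]=[CH:5][CH:4]=[C:3](C=O)[C:6]1=O`, with a ring of six carbons: C9, C2, C5, C4, C3, C6. Go round it and check each bond against the reactant. C6-C9 is the new bond that closes the ring. C2-C9 drops to a single bond. C5-C2 rises to a double bond. C4-C5 drops to a single bond. C3-C4 rises to a double bond. C6-C3 drops to a single bond. C6 keeps its oxygen and is now a ring ketone carbon. C9 now has four different neighbours (the methyl group, a hydrogen, C2 and C6), and the product is drawn with one configuration there. The formyl group stays on C3, which now stands between the ring double bond to C4 and the ketone carbon C6.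

Energies are electronic, at B3LYP-D3(BJ)/def2-SVP in the gas phase, counted from the minimum at the reactant end of the path; how far a bond has come means the share made of its change in Wiberg bond order between the path's two ends. The barrier comes to 6.1 kcal/mol, the reaction energy to -20.5 kcal/mol. The saddle point in numbers: C6-C9 2.15 Å (bond order 0.31). The 176 steps of its class, computed alike, have a median of 26% for how far the forming bond has come at the saddle point, and eight of ten lie between 24% and 29%; here it is 31%: this step lies over the upper end of that span. Halved at the median of their reaction energies, -29.4 kcal/mol, these steps show a median of 25% at the saddle points of the more downhill half and of 28% in the other half: in this class the bonds have come less far at the saddle points of the more downhill steps; this step is of the less downhill half. Beside two other classes computed alike, from the most downhill on, each with its median reaction energy and the median of how far the bonds have come at its saddle points: a 1,3-dipolar cycloaddition of an azomethine ylide to an alkene, 263 steps: -43.1 kcal/mol, 26%; this step's class, 176 steps: -29.4 kcal/mol, 26%; a sulfoxide syn elimination, 70 steps: +1.4 kcal/mol, 50%. Within 3 points of the median of this step's class: there lie eight of ten or more of its steps, and so much a next step of the class has to allow for; less far the more downhill that next step is. At the more reliable ωB97M-V/def2-TZVP the median reaction energy for the 1,3-dipolar cycloaddition of an azomethine ylide to an alkene would be about -52 kcal/mol in place of -43.1 kcal/mol. At ωB97M-V/def2-TZVP the median reaction energy for the sulfoxide syn elimination would be about +10 kcal/mol in place of +1.4 kcal/mol.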